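`FC(F)(F)c1ccc([C:9]#[N+:6][N-:1][C:2](c2ccccc2)=[O:8])cc1`

The bonds at stake are C9-O8, which has to be made, and N1-C2, C9-N6 and C2-O8, which change their order, as the labelled reaction displays: `FC(F)(F)c1ccc([C:9]#[N+:6][N-:1][C:2](c2ccccc2)=[O:8])cc1>>FC(F)(F)c1ccc(-[c:9]2[o:8][c:2](-c3ccccc3)[n:1][n:6]2)cc1`. The step drawn here, read from left to right, is a ring closure of an N-acyl nitrile imine to a 1,3,4-oxadiazole. The reactant `[O:8]=[C:2]([N-:1][N+:6]#[C:9]c1ccc(C(F)(F)F)cc1)c1ccccc1` holds its reacting atoms in an open row of five: O8, C2, N1, N6 and C9. At one end of this row, O8 is doubly bonded to C2 and bonded to nothing else. C2 also carries an unsubstituted phenyl group and a single bond to N1. N1 bears the formal negative charge and has two neighbours, C2 and N6, with no hydrogen on it. N6 bears the formal positive charge, with a single bond to N1 and a triple bond to C9. C9, at the other end of the row, has one further substituent, a phenyl ring with a trifluoromethyl group para to C9. The step joins the two ends of the row: C9-O8 forms. C2-O8 drops to a single bond, N1-C2 rises to a double bond, and C9-N6 drops to a double bond, with the rings drawn in alternating single and double bonds. The two nitrogens remain bonded to each other, and neither of them carries a formal charge any longer. The product `FC(F)(F)c1ccc(-[c:9]2[n:6][n:1][c:2](-c3ccccc3)[o:8]2)cc1` is new in its five-membered ring of one oxygen, two nitrogens and two carbons. In that ring, O8 bridges C2 and C9, C2 keeps the phenyl group, and C9 keeps the trifluoromethyl-substituted ring. B3LYP-D3(BJ)/def2-SVP, gas phase, for energies, geometries and harmonic frequencies alike; in this class one molecule passes through the saddle point, and both barriers count from the reactant at its lowest located minimum. The energy that vibrations keep at absolute zero, the zero-point energy, differs between starting point and saddle point: that difference is added. 6.3 kcal/mol in electronic energy, 5.8 kcal/mol with zero-point energy: a correction of -0.5 kcal/mol. In the 97 reactions counted for this class the median correction is -0.4 kcal/mol, four in five from -0.5 kcal/mol to -0.3 kcal/mol. A margin of 0.1 kcal/mol around the electronic barrier less 0.4 kcal/mol took in at least four in five of these reactions: keep it for a further reaction. 6.3 kcal/mol less 0.4 kcal/mol leaves 5.9 kcal/mol; computed: 5.8 kcal/mol; the gap, 0.1 kcal/mol, lies inside the margin.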